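`Clc1cccc(/[CH:9]=[S+:1]/[O-:4])c1.C[C:8]#[C:3]CC#N`

Two bonds have to be made here, C9-C3 and O4-C8, and each of them joins the two molecules. In the same step, C9-S1 drops to a single bond and the triple bond C3-C8 becomes a double bond. Nothing is cut outright: O4 and S1 are bonded in the starting material and in the product alike.

The first partner is `Clc1cccc(/[CH:9]=[S+:1]/[O-:4])c1`. I read it as a chain of three atoms: C9, S1 and O4. Sulfur is drawn with a positive charge and oxygen with a negative one. C9 carries one hydrogen and a benzene ring, and that ring has a chlorine meta to the point of attachment. As drawn, the ring and O4 stand trans across the double bond between C9 and S1.

The second partner is `C[C:8]#[C:3]CC#N`, a small alkyne with its triple bond between C8 and C3. C8 carries a methyl group. C3 carries a methylene group, and that methylene carries a cyano group. The two ends of the triple bond therefore bear different groups.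

The product is `C[C:8]1=[C:3](CC#N)[C@@H:9](c2cccc(Cl)c2)[S:1][O:4]1`, a neutral molecule built on a five-membered ring. Going round the ring, the atoms are C8, C3, C9, S1 and O4, with O4 closing back onto C8, so sulfur and oxygen are neighbours. The ring has one double bond, between C8 and C3. The methyl group ends up on the ring carbon that holds oxygen. The cyano-bearing methylene ends up on the neighbouring ring carbon, next to C9. C9 keeps its hydrogen and its chlorinated benzene ring. It now has four different groups around it and is drawn as a single configuration. The cyano group and the chlorine are drawn unchanged.

39 reactions that we have computed ourselves make up a card of this reaction's class: each, as drawn, a 1,3-dipolar cycloaddition of a sulfine (a thiocarbonyl oxide) to an alkyne, each with a path that joins its two ends; all of them pair a thiocarbonyl S-oxide with an internal alkyne, and vary in the group trans to the oxygen on the thiocarbonyl S-oxide's hydrogen-bearing carbon and in the group on the triple bond across from the methyl group. A barrier counts from the separated molecules; all energies are electronic, at ωB97M-V/def2-TZVP//B3LYP-D3(BJ)/def2-SVP in the gas phase. Eight of ten barriers of the card lie between 17.9 kcal/mol and 24.1 kcal/mol; the median is 21.2 kcal/mol. As an estimate for a member left out, the median of the others has a mean absolute error of 2.0 kcal/mol; for 49% of the members it lies within two kcal/mol. This reaction's own estimate, made without it, is 21.3 kcal/mol. The calculation gives a barrier of 17.7 kcal/mol. Against the card's middle eight tenths this barrier lies under the span's lower end. The estimate came out 3.6 kcal/mol too high, a miss larger than the card's mean error of 2.0 kcal/mol. At the saddle point, for C9-C3 eight of ten of the card's reactions have 2.16 Å to 2.31 Å, the card estimates 2.28 Å, and the calculation gives 2.23 Å; for O4-C8 eight of ten of the card's reactions have 2.09 Å to 2.28 Å, the card estimates 2.20 Å, and the calculation gives 2.18 Å. By how far its bonds have changed, this is an early transition state.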